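`C[Si](C)(C)Oc1cc[c:3](-[c:8]2[n:7][o:6][c:2](=O)[o:4]2)cc1>>C[Si](C)(C)Oc1cc[c:3]([N:7]=[C:8]=[O:4])cc1.O=[C:2]=[O:6]`

`O=[N+]([O-])c1ccc(-c2cc[c:3](-[c:8]3[n:7][o:6][c:2](=O)[o:4]3)cc2)cc1>>O=[C:2]=[O:6].O=[N+]([O-])c1ccc(-c2cc[c:3]([N:7]=[C:8]=[O:4])cc2)cc1`

Each of the two reactions drawn here, read from left to right, is a loss of carbon dioxide from a dioxazolone to an isocyanate (the Lossen type).

Common to the trimethylsiloxy member and the 4-nitrophenyl member is a five-membered ring of C8, N7, O6, C2 and O4, closed by the bond from O4 back to C8. C2 carries an exocyclic carbonyl oxygen, and C8 is joined to a benzene ring through the ring carbon C3. The bond changes are the same in both reactions. C3-N7 forms, while C3-C8, N7-O6 and C2-O4 break, and the five-membered ring opens. C8-O4 rises to a double bond, and O6-C2 rises to a double bond. C3 now stands on N7, which stays bonded to C8, and C8 keeps O4: the chain C3, N7, C8, O4 is an isocyanate group on the benzene ring. C2 departs with O6 and its carbonyl oxygen as carbon dioxide, the second product of each reaction. The one group that differs sits on the ring carbon para to C3. In the trimethylsiloxy member that carbon bears an oxygen attached to a silicon with three methyl groups. In the 4-nitrophenyl member it bears a second benzene ring, with a nitro group para to the link between the two rings. The changed group stands on no atom that gains or loses a bond and next to none, with two ring carbons between it and C3 on either side.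

The barriers are given in electronic energy, all of them at B3LYP-D3(BJ)/def2-SVP; two barriers that lie 1.0 kcal/mol or less apart count as too close to call; one set of geometries, from the gas phase, serves both media; a barrier means, for both members, the height above the reactant at its lowest located minimum. In the gas phase the barrier is 41.3 kcal/mol for the trimethylsiloxy member and 42.3 kcal/mol for the 4-nitrophenyl member; with 1.0 kcal/mol between the two, the barriers are too close to call. The barriers in a conductor-like polarizable continuum model of toluene are 40.4 kcal/mol for the trimethylsiloxy member and 42.0 kcal/mol for the 4-nitrophenyl member; the trimethylsiloxy member's is the lower by 1.6 kcal/mol. With the change of medium the trimethylsiloxy member's barrier moves by -0.9 kcal/mol and the 4-nitrophenyl member's by -0.3 kcal/mol; the gap between the two, counted as the 4-nitrophenyl member's barrier less the trimethylsiloxy member's, changes from +1.0 kcal/mol to +1.6 kcal/mol, by 0.6 kcal/mol. For the 269 pairs counted in this class, which 190 reactions make up, barriers move by 0.4 kcal/mol in the median, gaps by 0.2 kcal/mol, each taken without its sign; in eight of ten pairs the gap moves by 0.5 kcal/mol at most; where the gap is called in the gas phase, in 63 pairs, the order holds in the conductor-like model of toluene in 54, turns in none and is too close to call in 9; this pair is one of those counted. Turning to a further pair of the class, the gap in the gas phase stands for the gap in the conductor-like model of toluene, give or take 0.5 kcal/mol in eight cases of ten; the barriers themselves move at least twice as far: 0.4 kcal/mol in the median against 0.2 kcal/mol; what is counted is what the change of medium does to a pair's gap, not the error of the continuum model. The gap of this pair moves by 0.6 kcal/mol, which lies beyond the 0.5 kcal/mol that covers eight cases of ten; too close to call in the gas phase, the pair's order is called in the conductor-like model of toluene: the trimethylsiloxy member has the lower barrier.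

How often such an estimate holds was counted on some computed cases of the class; for further cases it may hold less often.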